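`C[CH:2]([CH:3]1N=[C:6]1N)[N:8](C)C`

Student: How high is the barrier when the dimethylamino group shifts from the side chain onto the three-membered ring, and what does the saddle point look like?

Tutor: Let me begin with somebody who saw only the drawings. The forecaster thought of a three-membered ring opening while a nitrogen changes its carbon partner. The forecaster reasoned that the lone pair on N8 would add to C6, a carbon it judged to be electron poor. The forecaster argued that opening the small ring and building a conjugated chain with two further nitrogen atoms on C6 should place the product well below the reactant. Against that, it reasoned that a four-centre shift would be intrinsically costly. The forecaster thought that the nucleophilic nitrogen and the methyl group on C2 would ease the shift. From this balance the forecaster concluded that the barrier should be neither small nor extreme. On geometry, the forecaster pictured the migrating nitrogen roughly equidistant from its old and its new carbon, and it expected both of these bonds to be long and partial. The forecaster argued that the large driving force should keep the transition state from being late, and it reasoned that the four-centre arrangement would keep it from being very early, so that its guess was central.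

Now the structures themselves. The reactant is `C[CH:2]([CH:3]1N=[C:6]1N)[N:8](C)C` and the product is `C/[CH:2]=[CH:3]\N=[C:6](\N)[N:8](C)C`. In the reactant, C3 and C6 sit in a ring of three atoms with a nitrogen, C6 carries an amino group, and C2 next to the ring carries a methyl group and N8. Between the two drawings C6-C3 breaks, N8-C2 breaks, N8-C6 forms, and C3-C2 rises to a double bond. The reacting atoms N8, C2, C3 and C6 make a ring of four atoms at the saddle point.

What does that ring of four look like? The calculation gives C6-C3 at 1.58 Å and N8-C2 at 2.11 Å and N8-C6 at 1.58 Å at the transition state. On the two bonds to the nitrogen, N8-C6 at the transition state, 1.58 Å, is shorter than N8-C2, 2.11 Å.

For the bond orders a convention is needed: charges are IAO charges and bond orders are Wiberg bond orders in the IAO basis, at B3LYP-D3(BJ)/def2-SVP on the data set's geometries. The calculation gives an N8-C6 bond order of 0.79 at the transition state and an N8-C2 bond order of 0.38. For the ring bond and the departing bond, the bond order of C6-C3 at the transition state, 0.67, is larger than that of N8-C2, 0.38. The bond between the two carbons of the chain shows a C3-C2 bond order of 1.21 at the transition state. On how far each has changed: N8-C6 has made 77% of its change in bond order, N8-C2 has made 62% of its change in bond order, and C6-C3 has made 32% of its change in bond order. For the ring bond set against its two neighbours, at the transition state, C6-C3 is less advanced than N8-C6, and at the transition state, N8-C2 is further along than C6-C3. As an average, the three forming and breaking bonds have made 57% of their change in bond order on average at the transition state. The charges that the calculation gives include a charge of 0.34 e on C6 and a charge of -0.18 e on N8.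

Now your question about the height. A word on conventions: the level is B3LYP-D3/TZVP in the gas phase and the energies are given in electronic energy, unless something else is named; a barrier is counted from the reactant as the data set optimised it on its own. The saddle point and the energies, at B3LYP-D3/TZVP, come from the RGD1 data set, which assigned the saddle point to this reaction with a trained classifier and reports no path followed from it at a DFT level; ours, on the data set's geometries, are the bond orders and charges, at B3LYP-D3(BJ)/def2-SVP. The data set lists this step in the opposite direction: the side told here as the reactant is the one that it lists as the product, and the barrier told here is counted from the data set's own energies of the saddle point and of that side. The calculation gives a barrier in electronic energy at B3LYP-D3/TZVP in the gas phase (above the reactant as the data set optimised it on its own) that comes to 59.4 kcal/mol. Between the two sides it gives a -31.0 kcal/mol reaction energy in electronic energy at B3LYP-D3/TZVP in the gas phase (between the molecules of the two sides, each as the data set optimised it on its own). For the way back it gives a reverse barrier of 90.4 kcal/mol in electronic energy at B3LYP-D3/TZVP in the gas phase (above the product as the data set optimised it on its own).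

That leaves the verdicts, item by item. On the barrier: the blind forecast of 32.0 kcal/mol for the barrier in electronic energy at B3LYP-D3/TZVP in the gas phase (above the reactant as the data set optimised it on its own) was 27.4 kcal/mol too low. On the bond that the nitrogen gives up: the blind forecast of 2.05 Å for N8-C2 at the transition state was 0.06 Å too short, which counts as a hit. On the bond that it makes: the forecast of 2.10 Å for N8-C6 was 0.52 Å too long. On the position of the saddle point: the blind forecast that the transition state would be central holds: the saddle point is central.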